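The reaction of the 4-nitrophenyl member, as drawn, is `CC[C:1]#[N+:8][CH2-:9].O=[N+]([O-])c1ccc([C:7]#[CH:3])cc1>>CC[C:1]1=[N:8][CH2:9][CH:3]=[C:7]1c1ccc([N+](=O)[O-])cc1`. An ethyl group sits on C1, which is triply bonded to N8 as drawn. N8 carries a positive formal charge, and its methylene end C9 carries a negative one. In the alkyne, C7 bears the aryl ring and C3 bears a hydrogen. The bonds C1-C7 and C9-C3 form. As drawn, C1 and N8 end up joined by a double bond, and C3 and C7 likewise. The product `CC[C:1]1=[N:8][CH2:9][CH:3]=[C:7]1c1ccc([N+](=O)[O-])cc1` carries a five-membered ring. The 4-methoxyphenyl member keeps the same first molecule and takes the alkyne `[CH:3]#[C:7]c1ccc(OC)cc1`. The one change is the para group on the aryl ring. That ring is bonded directly to C7, an atom that gains a bond, and the varied group stands across the ring from that attachment.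

From these structures, the forecaster reasoned that the alkyne's empty orbital would accept donation from the high occupied orbital of the dipole. A para methoxy group should raise that empty orbital, while a para nitro group should lower it. The forecaster judged that the nitro case would have the smaller orbital gap. The forecaster also expected negative charge to build up on C7. A para nitro group should delocalize that charge through the ring, while a para methoxy group should destabilize it. The forecaster concluded that the 4-nitrophenyl member would have the lower barrier and guessed a size for the gap.

Unless something else is named, barriers are counted from the separated molecules and given in electronic energy, in the gas phase, at ωB97M-V/def2-TZVP//B3LYP-D3(BJ)/def2-SVP. On the direction of the effect, the blind forecast that the 4-nitrophenyl member would have the lower barrier holds: the barrier in electronic energy above the separated molecules at ωB97M-V/def2-TZVP//B3LYP-D3(BJ)/def2-SVP in the gas phase for the 4-nitrophenyl member, 4.8 kcal/mol, is lower than that for the 4-methoxyphenyl member, 7.9 kcal/mol. The blind forecast of 2.5 kcal/mol for the gap by which the 4-nitrophenyl member would lie below the other, both barriers taken in electronic energy above the separated molecules at ωB97M-V/def2-TZVP//B3LYP-D3(BJ)/def2-SVP in the gas phase, came out 0.6 kcal/mol too small, which counts as a hit. Set side by side, the barrier in electronic energy above the separated molecules at ωB97M-V/def2-TZVP//B3LYP-D3(BJ)/def2-SVP in the gas phase of the 4-nitrophenyl member lies 3.1 kcal/mol below that of the 4-methoxyphenyl member.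

The two transition states can now be read bond by bond. Bond orders are Wiberg bond orders in the IAO basis, at B3LYP-D3(BJ)/def2-SVP. The aryl ring stands on C7. The bonds to ask about are C1-C7 and then C9-C3. The two members are about the same in the mean share of their change in bond order that the two forming bonds have made, the share of its change in bond order that C1-C7 has made and the share of its change in bond order that C9-C3 has made, all at the transition state. The transition state is early in both members. How evenly do the two forming bonds change? The synchronicity at the transition state of the 4-nitrophenyl member, 0.71, is smaller than that at the transition state of the 4-methoxyphenyl member, 0.87.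

Where does each step end? The 4-nitrophenyl member comes to a reaction energy of -96.5 kcal/mol in electronic energy between the separate, relaxed molecules of the two sides at ωB97M-V/def2-TZVP//B3LYP-D3(BJ)/def2-SVP in the gas phase for the 4-nitrophenyl member. The 4-methoxyphenyl member comes to a reaction energy of -95.5 kcal/mol in electronic energy between the separate, relaxed molecules of the two sides at ωB97M-V/def2-TZVP//B3LYP-D3(BJ)/def2-SVP in the gas phase for the 4-methoxyphenyl member. The barrier in electronic energy above the separated molecules at B3LYP-D3(BJ)/def2-SVP in the gas phase for the 4-methoxyphenyl member, 5.2 kcal/mol, is higher than that for the 4-nitrophenyl member, 0.9 kcal/mol.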